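Across `FC(F)(F)[C:1]#[N+:8][N-:9]c1ccccc1.FC(F)(F)[N:2]=[CH2:3]>>FC(F)(F)[C:1]1=[N:8][N:9](c2ccccc2)[CH2:3][N:2]1C(F)(F)F`, the bonds that have to be made are C1-N2 and N9-C3, and what has to be given up lies inside the multiple bonds C1-N8 and N2-C3. As drawn, from left to right, this step is a 1,3-dipolar cycloaddition of a nitrile imine to an imine.

What stands on the left? One molecule is `FC(F)(F)[C:1]#[N+:8][N-:9]c1ccccc1`, a chain of C1, N8 and N9. C1 and N8 share a triple bond, N8 bears a formal positive charge and N9 a formal negative charge. The other molecule is `[CH2:3]=[N:2]C(F)(F)F`, and its reacting part is the double bond between N2 and C3.

What sits at the four atoms that gain a new partner? C1 carries a trifluoromethyl group, and N9 carries a phenyl group. N2 carries a trifluoromethyl group of its own, and C3 is a methylene end with two hydrogens.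

What stands on the right? One molecule stands there, `FC(F)(F)[C:1]1=[N:8][N:9](c2ccccc2)[CH2:3][N:2]1C(F)(F)F`, with a ring of five atoms. Each new bond links an atom of one starting molecule to an atom of the other: C1-N2 joins the carbon end of the chain to the imine nitrogen, and N9-C3 joins the nitrogen end of the chain to the methylene carbon.

What becomes of the multiple bonds? One of the three bonds between C1 and N8 is gone, and C1-N8 is drawn double in the product. N2-C3 drops to a single bond. The formal charges on N8 and N9 are absent from the product as drawn.

Both reaction energies are taken between the separate, relaxed molecules of the two sides, the reactant side's energy being taken off the product side's; the class is one in which two molecules become one; geometries, harmonic frequencies and energies are all computed at B3LYP-D3(BJ)/def2-SVP in the gas phase. This step's reaction energy: -62.1 kcal/mol in electronic energy, -58.1 kcal/mol with zero-point energy; the correction is +4.0 kcal/mol. The correction is a change in zero-point energy, the energy that every vibration keeps even at absolute zero: two molecules end as one, so free motion has turned into further vibrations, and the product side holds more zero-point energy. Over all 22,029 computed steps in which two molecules become one, whatever their class, none larger than 28 non-hydrogen atoms, around a median of +4.5 kcal/mol, four in five of the corrections lie from +3.4 kcal/mol to +5.6 kcal/mol; where no class is known, add 4.5 kcal/mol to the electronic reaction energy and keep a margin of 1.1 kcal/mol. That count is mostly of cycloadditions, though, and a whole class of any kind can lie outside its margin. In this one class 49 steps are counted: median correction +5.3 kcal/mol, four fifths of them between +4.6 kcal/mol and +6.3 kcal/mol; the step told here stands under that range. On a further step of the class the estimate of the reaction energy with zero-point energy is its electronic reaction energy plus 5.3 kcal/mol, give or take 1.0 kcal/mol, that range's farthest reach from its median; a margin here is on the correction alone, not on the reaction energy's own accuracy. This step by the coarser rule: -57.6 kcal/mol, against -58.1 kcal/mol from the calculation, a gap of 0.5 kcal/mol, inside that rule's margin of 1.1 kcal/mol. By the class's median, -62.1 kcal/mol plus 5.3 kcal/mol, the estimate for this step is -56.8 kcal/mol: a gap of 1.3 kcal/mol to the computed -58.1 kcal/mol, outside the class's margin of 1.0 kcal/mol; the nearer estimate is the coarser one.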